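I start with the two molecules as drawn. The first is `Br[c:7]1o[cH:6][cH:2][cH:4]1`, a five-membered ring with one oxygen. C7 carries the bromine and sits next to the ring oxygen. C6 sits on the other side of that oxygen and carries only a hydrogen. C4 and C2 are the two remaining ring carbons. The second molecule is `COC(=O)[CH:9]=[CH2:5]`. C9 bears the methyl ester group. C5 is the plain methylene end.

Now the product, `COC(=O)[C@H:9]1[C@:7]2(Br)O[C@@H:6]([CH:2]=[CH:4]2)[CH2:5]1`. C7-C9 forms. C6-C5 forms. That makes two new bonds, and the reacting atoms form a ring of six atoms at the transition state, which is endo with the acrylate s-cis. C7-C4 drops to a single bond. C2-C6 drops to a single bond. C9-C5 drops to a single bond. C4-C2 rises to a double bond. The ring oxygen ends up as a bridge between C7 and C6.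

How high should the climb be? The forecaster reasoned that the five-membered ring gives up a special stabilisation when it reacts. It expected this cost to keep the barrier up and to leave the energy release short of what an open-chain diene would give. The forecaster thought the bromine would pull electron density out of the ring and push the barrier up slightly. It expected attraction between the two stacked partners to bring both energies down somewhat.

I need a convention before any number: barriers are counted from the separated molecules; unless something else is named they are given in electronic energy, in the gas phase, at ωB97M-V/def2-TZVP//B3LYP-D3(BJ)/def2-SVP. With that fixed, the saddle point has a barrier in electronic energy above the separated molecules at ωB97M-V/def2-TZVP//B3LYP-D3(BJ)/def2-SVP in the gas phase that comes to 16.9 kcal/mol. On the height of the climb, the blind forecast of 20.0 kcal/mol for the barrier in electronic energy above the separated molecules at ωB97M-V/def2-TZVP//B3LYP-D3(BJ)/def2-SVP in the gas phase was 3.1 kcal/mol too high. The blind forecast of -15.0 kcal/mol for the reaction energy in electronic energy between the separate, relaxed molecules of the two sides at ωB97M-V/def2-TZVP//B3LYP-D3(BJ)/def2-SVP in the gas phase was 1.9 kcal/mol too high, which counts as a hit.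

Next I change the kind of energy, one step at a time. Zero-point energy is the vibrational energy that a molecule keeps even in its lowest state. Adding it, I get a barrier in electronic energy with zero-point energy above the separated molecules at ωB97M-V/def2-TZVP//B3LYP-D3(BJ)/def2-SVP in the gas phase that comes to 18.1 kcal/mol. The enthalpy comes next, with a barrier in enthalpy above the separated molecules at ωB97M-V/def2-TZVP//B3LYP-D3(BJ)/def2-SVP in the gas phase that comes to 17.5 kcal/mol. Then the free energy, where the calculation finds a barrier in free energy (harmonic, 1 atm) above the separated molecules at ωB97M-V/def2-TZVP//B3LYP-D3(BJ)/def2-SVP in the gas phase that comes to 31.3 kcal/mol. For the size of that step, going from electronic energy to free energy (harmonic, 1 atm) at B3LYP-D3(BJ)/def2-SVP in the gas phase raises the barrier, counted from the separated molecules, by 14.5 kcal/mol. Treating the low modes differently yields a barrier in free energy (low modes after Grimme, 1 atm) above the separated molecules at ωB97M-V/def2-TZVP//B3LYP-D3(BJ)/def2-SVP in the gas phase that comes to 32.1 kcal/mol. Changing the standard state as well leaves me with a barrier in free energy (low modes after Grimme, 1 M) above the separated molecules at ωB97M-V/def2-TZVP//B3LYP-D3(BJ)/def2-SVP in the gas phase that comes to 30.2 kcal/mol.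

Last, I keep the geometries and swap the level. Side by side, the barrier in electronic energy above the separated molecules in the gas phase, always with the saddle point and the minima on both sides as optimised at B3LYP-D3(BJ)/def2-SVP, comes to 12.7 kcal/mol at B3LYP-D3(BJ)/def2-SVP, 11.8 kcal/mol at B3LYP-D3(BJ)/6-31G(d), 17.0 kcal/mol at M06-2X/def2-TZVP, 15.8 kcal/mol at ωB97X-D/def2-SVP and 16.9 kcal/mol at ωB97M-V/def2-TZVP. Against the geometry's own level, going from B3LYP-D3(BJ)/def2-SVP to M06-2X/def2-TZVP//B3LYP-D3(BJ)/def2-SVP, in electronic energy in the gas phase, raises the barrier, counted from the separated molecules, by 4.3 kcal/mol. For the range-separated functional in the small basis, going from B3LYP-D3(BJ)/def2-SVP to ωB97X-D/def2-SVP//B3LYP-D3(BJ)/def2-SVP, in electronic energy in the gas phase, raises the barrier, counted from the separated molecules, by 3.1 kcal/mol. With the other small basis, going from B3LYP-D3(BJ)/def2-SVP to B3LYP-D3(BJ)/6-31G(d)//B3LYP-D3(BJ)/def2-SVP, in electronic energy in the gas phase, moves the barrier, counted from the separated molecules, by 0.9 kcal/mol, which counts as about the same.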